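The bonds to be made and broken are named on the labelled atoms of this reaction: `C[C:5](=O)[NH:3][C:1](=O)[NH2:7]>>C[C:5](=O)[NH2:7].O=[C:1]=[NH:3]`. What changes in this step is this: a carbon-nitrogen bond forms, two carbon-nitrogen bonds break and a carbon-nitrogen single bond becomes a double bond; the class of this step holds steps that start from one molecule, taken from a public data set and computed anew, that share one pattern of such changes with it. Of a structure only the changing bonds, and which of them have an atom in common, decide on membership; 10 non-hydrogen atoms is the largest member's size. C5-N7 is the one bond to be made, and N3-C5 and C1-N7 are the two to be broken, while N3-C1 rises to a double bond. The reactant is acetylurea, an open chain with a methyl group at one end and an amino group at the other. C5 carries the methyl group and a carbonyl oxygen, and C1 carries the second carbonyl oxygen. N3 stands between these two carbonyl carbons and bears one hydrogen. N7, bonded to C1, is the terminal amino nitrogen and bears two hydrogens. In the reactant, C5 and N7 are linked through N3 and C1. At the saddle point, the reacting atoms C5, N3, C1 and N7 form a ring of four atoms. Two molecules come out of the step. In acetamide, C5 now bears N7 in the place of N3. In isocyanic acid, C1 now bears two double bonds, one to N3 and one to its oxygen, and N3 has C1 as its one non-hydrogen neighbour. The geometries come from B3LYP-D3(BJ)/def2-SVP; the barriers, electronic energies in the gas phase, count from the minimum at the reactant end of the path. This step's barrier reads 49.0 kcal/mol at B3LYP/def2-SVP and 48.7 kcal/mol at B3LYP-D3(BJ)/def2-SVP, a move by -0.3 kcal/mol. Eight of ten of the 162 steps of its class computed alike show a move between -1.6 kcal/mol and +0.2 kcal/mol, with a median of -0.7 kcal/mol: this step lies inside that span. The class's median move, -0.7 kcal/mol, is smaller than the allowance, so it is the allowance that counts; the barrier at B3LYP-D3(BJ)/def2-SVP of a next step computed alike is estimated by its barrier at B3LYP/def2-SVP with the class's median added, give or take 0.9 kcal/mol: it held in eight of ten or more of these steps. Taken as it is, this step's barrier at B3LYP/def2-SVP misses the one at B3LYP-D3(BJ)/def2-SVP by 0.3 kcal/mol; the sum with the median, 48.3 kcal/mol, is 0.4 kcal/mol off, within the allowance; for this one step adding the median widens the miss. The 162 steps counted include this step.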